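How far along its path does the saddle point of the step `COC(=O)[C@@]1(OC(C)=O)C[C@@:5]2(C)[N:6]=[N:8][C@@H:7]1[N:2]=[N:1]2>>COC(=O)[C@@]1(OC(C)=O)C[C:5](C)=[N:6][N:8]=[CH:7]1.[N:2]#[N:1]` lie, and where does that place it among the steps of its class?

No bond has to be made between atoms that stand apart in the reactant; two bonds have to be broken, C5-N1 and N2-C7. The step drawn here, read from left to right, is a retro-Diels-Alder loss of dinitrogen from the bicyclic adduct of an azine and an alkene.

The reactant `COC(=O)[C@@]1(OC(C)=O)C[C@:5]2(C)[N:1]=[N:2][C@H:7]1[N:8]=[N:6]2` is a bicycle of eight ring atoms, with two bridgeheads joined by three bridges of two atoms each. Two of the bridges are nitrogen-nitrogen double bonds. The third bridge is a methylene carbon and a quaternary carbon. One bridgehead is C5. It carries a methyl group, and its ring neighbours are N1, N6 and the methylene carbon. The other bridgehead is C7. It carries a hydrogen, and its ring neighbours are N2, N8 and the quaternary carbon. The quaternary carbon stands next to C7 and carries two groups: a methyl ester and an acetoxy group, bound through its oxygen. The methylene carbon stands next to C5 and carries hydrogens alone.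

The bridge of N1 and N2 is the one that leaves. C5-N1 and N2-C7 break, and N1 and N2 depart as dinitrogen, `[N:2]#[N:1]`; N1-N2, drawn double in the reactant, is the triple bond of that molecule. The other nitrogen bridge stays in the ring. C5-N6 rises to a double bond, C7-N8 rises to a double bond, and N8-N6 drops to a single bond.

The organic product `COC(=O)[C@]1(OC(C)=O)[CH:7]=[N:8][N:6]=[C:5](C)C1` has a six-membered ring of four carbons and two nitrogens. Its ring runs from C5 through N6 and N8 to C7, on through the quaternary carbon and the methylene carbon, and back to C5. The methyl group stays on C5, and the ester and the acetoxy group stay on their carbon. The two bonds that break differ in what their carbon bears: C5-N1 ends at a carbon with a methyl group, and N2-C7 ends at a carbon with a hydrogen, beside the quaternary carbon.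

How far a bond has come means the share that it has made of its change in Wiberg bond order between the path's two ends; energies are electronic, at B3LYP-D3(BJ)/def2-SVP, in the gas phase, counted from the minimum at the reactant end of the path. 8.4 kcal/mol up to the saddle point, -36.7 kcal/mol from end to end of the path. The saddle point in numbers: C5-N1 1.81 Å (bond order 0.56) and N2-C7 1.79 Å (bond order 0.59). The 376 steps of its class, computed alike, have a median of 39% for how far the two breaking bonds have come at the saddle point, and eight of ten lie between 36% and 42%; here it is 41% on the mean: this step lies at the upper edge of that span, within a point of its end. Up to a reaction energy of -35.3 kcal/mol, their median, these steps make up the more downhill half, with saddle points at a median of 38%; the other half at 39%: within a point of each other: in this class the two halves do not part; this step is of the more downhill half. Its class beside two others computed alike, in the order of their median reaction energies; each gives that median and the median of how far the bonds have come at the saddle points: this step's own class, 376 steps: -35.3 kcal/mol, 39%; 97 steps of the kind a [2,3]-sigmatropic rearrangement of an allylic sulfoxide or selenoxide (the Mislow-Evans type): -10.3 kcal/mol, 45%; 35 steps of the kind a 1,5-shift of an acyl group from oxygen to nitrogen: -6.4 kcal/mol, 37%. Eight of ten or more of the steps of this step's class keep within 3 points of its median; allow for as much on a next step of the class. At the more reliable ωB97M-V/def2-TZVP the median reaction energy for the [2,3]-sigmatropic rearrangement of an allylic sulfoxide or selenoxide would be about -1 kcal/mol in place of -10.3 kcal/mol. At ωB97M-V/def2-TZVP the median reaction energy for the 1,5-shift of an acyl group from oxygen to nitrogen would be about -5 kcal/mol in place of -6.4 kcal/mol. By experiment, the equilibrium between an allylic sulfoxide and its sulfenate usually lies on the side of the sulfoxide.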